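On seeing `CCC[NH2+:6][C@](OCC(F)(F)F)(/C(O)=C/C(=O)c1cc2ccccc2o1)[O-:8].c1cc[nH:7][c:5](=[O:10])c1>>CCC[NH:6][C@](OCC(F)(F)F)(/C(O)=C/C(=O)c1cc2ccccc2o1)[OH:8].c1cc[n:7][c:5]([OH:10])c1`, the forecaster thought of the charges in the substrate. It judged that such a charge-separated adduct should be very high in energy and strongly driven to neutralise.

The reaction is a proton relay through 2-pyridone that turns a zwitterionic tetrahedral adduct into the neutral one.

What can be read with certainty before any energy is named? In the substrate N6 carries H6 and a formal positive charge, and O8 carries a formal negative charge. Both stand on the same carbon, which also bears the trifluoroethoxy group. In the pyridone N7 carries H7, and O10 is bonded to C5. Two bonds form, O8-H7 and H6-O10, and two break, N6-H6 and N7-H7. In the products the former H7 sits on O8 and the former H6 sits on O10.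

What would a reader need in order to judge the height of this step? The forecaster reasoned that O8 should be a powerful base. It thought the trifluoroethoxy group would only partly temper that base. It reasoned that the ammonium at N6 should be unusually acidic. It concluded that the barrier should be mainly the cost of moving out of the shallow minimum holding the charged adduct. It pictured an early transition state.

And where should the two protons stand at the transition state? The forecaster argued that N7-H7 should be the more acidic partner towards so strong a base, probably mistakenly, as the ammonium at N6 is likely the stronger acid. It assumed that O10 should be only a modest base until it gained anionic character. H7 should therefore sit near the centre between N7 and O8. H6 should stay nearer to N6 and complete its transfer beyond the transition state.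

Each of these claims now needs a number, and each number needs a stated origin. Geometries and energies come from OrbMol v2, a neural network potential. Unless something else is named, an energy here is an electronic energy from OrbMol v2 in the gas phase and a barrier is counted from the minimum at the reactant end of the path; at that end the molecules lie together as one complex.

Which number settles the height? The calculation gives a barrier of 5.0 kcal/mol; the blind forecast of 2.5 kcal/mol for the barrier proved 2.5 kcal/mol too low. Only one starting conformer was followed.

How do the two sides of the step compare? Next comes a reaction energy of -4.1 kcal/mol between the minima at the two ends of the path, where the products lie together as one complex.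

Before any distance at the saddle point is trusted, what is it to be compared with? In the reactants the optimised structure has an N6-H6 distance of 1.05 Å at the reactant end of the path and an N7-H7 distance of 1.05 Å at the reactant end of the path. In the products the computed structure has an O8-H7 distance of 0.99 Å at the product end of the path and an H6-O10 distance of 0.99 Å at the product end of the path.

A second measure is worth having beside the distances: bond orders are Wiberg's, from GFN2-xTB. The two bonds to nitrogen appear as N6-H6 with a bond order of 0.55 at the transition state and N7-H7 with a bond order of 0.41. The two new bonds to oxygen appear as O8-H7 with a bond order of 0.46 and H6-O10 with a bond order of 0.33. The carbon-oxygen bond of the pyridone shows O10-C5 with a bond order of 1.34.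

What do the distances say about the same structure? On the pyridone's side the saddle point has an N7-H7 distance of 1.30 Å at the transition state and an H6-O10 distance of 1.31 Å at the transition state.

How close do O8 and H7 stand? The optimised geometry shows an O8-H7 distance of 1.19 Å at the transition state, and the forecast of 1.25 Å for O8-H7 proved 0.06 Å too long.

Then there is the proton on N6. Here the saddle point has an N6-H6 distance of 1.19 Å at the transition state; the forecast of 1.12 Å for N6-H6 proved 0.07 Å too short. The potential was fitted to reproduce ωB97M-V/def2-TZVPD. A fit to DFT on like steps lowered the energy of the saddle point by three tenths of a kcal/mol.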